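Look at the two reactions as they are drawn, `C[CH:5]=[O:9].N[C:2]#[CH:3]>>C[CH:5]1[O:9][C:2](N)=[CH:3]1` and `C[C:5](O)=[O:9].N[C:2]#[CH:3]>>C[C:5]1(O)[O:9][C:2](N)=[CH:3]1`. The alkyne `[CH:3]#[C:2]N` is common to both; its amino group sits on C2, and C3 carries a hydrogen. The carbonyl partner is `C[CH:5]=[O:9]` in one case and `C[C:5](=[O:9])O` in the other. Where does the change sit? Right on C5, an atom that takes up a new bond: a hydrogen there in one member, a hydroxy group in the other. C5-C3 forms and O9-C2 forms, and you end with a ring of four atoms in `CC1C=C(N)O1` and `CC1(O)C=C(N)O1`.

What would you say with only the structures in hand? The forecaster reasoned that the attack of C3 on C5 would be the driving contact. It reasoned that the hydroxy oxygen would feed its lone pair into the carbonyl group, and that C5 would then be a poorer target for C3. The forecaster argued that this stabilisation should be given up once C5 becomes saturated. It also thought that the acid might bind the amino nitrogen in the starting complex, which would add to the climb. The forecaster expected the hydrogen member to have the clearly lower barrier.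

A word on conventions: the level is ωB97M-V/def2-TZVP//B3LYP-D3(BJ)/def2-SVP in the gas phase and the energies are given in electronic energy, unless something else is named; a barrier is counted from the complex of the two partners. On which member it is, the blind forecast that the hydrogen member would have the lower barrier holds: the barrier in electronic energy above the complex of the two partners at ωB97M-V/def2-TZVP//B3LYP-D3(BJ)/def2-SVP in the gas phase for the hydroxy member, 47.3 kcal/mol, is higher than that for the hydrogen member, 38.5 kcal/mol. In the calculation, the barrier in electronic energy above the complex of the two partners at ωB97M-V/def2-TZVP//B3LYP-D3(BJ)/def2-SVP in the gas phase of the hydroxy member lies 8.8 kcal/mol above that of the hydrogen member. As for the size of that gap: the blind forecast of 8.0 kcal/mol for the gap by which the hydrogen member would lie below the other, both barriers taken in electronic energy above the complex of the two partners at ωB97M-V/def2-TZVP//B3LYP-D3(BJ)/def2-SVP in the gas phase, came out 0.8 kcal/mol too small, which counts as a hit.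

Now you turn to the two transition states, each with its reacting atoms in a ring of four atoms. One definition is needed: by bond order is meant the Wiberg bond order in the IAO basis, at B3LYP-D3(BJ)/def2-SVP. The changed group stands on C5. The bond to ask about is C5-C3, and the optimised structures say that C5-C3 at the transition state of the hydrogen member, 1.65 Å, is shorter than that bond at the transition state of the hydroxy member, 1.73 Å. Counted by bond order, the share of its change in bond order that C5-C3 has made at the transition state of the hydrogen member, 72%, is larger than that at the transition state of the hydroxy member, 63%. How does the other new bond compare within each member? For one, at the transition state of the hydrogen member, C5-C3 is further along than O9-C2; for the other, C5-C3 is further along than O9-C2 at the transition state of the hydroxy member. For its progress across the pair, the share of its change in bond order that O9-C2 has made at the transition state of the hydrogen member, 8%, and that at the transition state of the hydroxy member, 12%, are about the same. Where does each step end? The computed minima say that the reaction energy in electronic energy between the minima at the two ends of the path at ωB97M-V/def2-TZVP//B3LYP-D3(BJ)/def2-SVP in the gas phase for the hydrogen member, -21.9 kcal/mol, is lower than that for the hydroxy member, -6.3 kcal/mol. And the O9-C2 distance at the transition state?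

In this pair the lower barrier in electronic energy above the complex of the two partners at ωB97M-V/def2-TZVP//B3LYP-D3(BJ)/def2-SVP in the gas phase goes with the longer O9-C2 distance at the transition state.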